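The bonds to make in `CO[C:3](=[CH2:9])/[CH:5]=[CH:8]/OC(C)=O.CC(=O)[C:4]#[CH:2]>>CO[C:3]1=[CH:5][C@H:8](OC(C)=O)[C:4](C(C)=O)=[CH:2][CH2:9]1` are C9-C2 and C8-C4. As drawn, from left to right, this step is a Diels-Alder reaction with an alkyne as the dienophile. Turning an acyl group about its bond to the alkyne carbon can give more than one saddle point, and only one of them is given here, so its barrier is not shown to be the lowest; in a check of twelve reactions of ester and ketone alkynes (b3lyp-d3bj with def2-svp, three starts each, one group turned) two or three were found, the next about as high as the lowest on ten.

Start with the diene, `CO[C:3](=[CH2:9])/[CH:5]=[CH:8]/OC(C)=O`. Its four-carbon chain runs C9, C3, C5, C8: C9 is a methylene end, C3 bears a methoxy group, C5 bears one hydrogen, and C8 bears one hydrogen and an acetoxy group, attached through oxygen. The C5-C8 double bond is drawn trans. The other molecule, `CC(=O)[C:4]#[CH:2]`, is a terminal alkyne: C2 bears one hydrogen, and C4 bears an acetyl group, attached through its carbonyl carbon. The new bonds link the methylene end C9 to the hydrogen-bearing C2, and the acetoxy-bearing C8 to the acetyl-bearing C4. No bond is drawn as breaking outright. C9-C3 and C5-C8 each drop to a single bond, C3-C5 rises to a double bond, and C2-C4 drops from a triple to a double bond. The product, `CO[C:3]1=[CH:5][C@H:8](OC(C)=O)[C:4](C(C)=O)=[CH:2][CH2:9]1`, has a new six-membered carbon ring with double bonds at C3-C5 and C2-C4. In that ring, C3 bears the methoxy group on one double bond and C4 bears the acetyl group on the other. C9 is now a ring methylene, and C8 is a stereocentre bearing hydrogen and the acetoxy group.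

Both barriers are electronic energies in the gas phase, counted from the separated molecules, on geometries from B3LYP-D3(BJ)/def2-SVP. +9.3 kcal/mol: by so much this step's barrier moves from B3LYP-D3(BJ)/def2-SVP, 7.5 kcal/mol, to ωB97M-V/def2-TZVP, 16.8 kcal/mol. Computed alike, 377 steps of its class show a median move of +6.2 kcal/mol; eight of ten moves range from +4.8 kcal/mol to +8.3 kcal/mol: this step lies over the upper end of that span. Take what B3LYP-D3(BJ)/def2-SVP gives for the barrier of a next step computed alike, add the class's median, and the result estimates the ωB97M-V/def2-TZVP barrier within an allowance of 2.1 kcal/mol: in eight of ten cases or more a counted step stayed within the allowance. Two distances for this step: 9.3 kcal/mol between its barriers at B3LYP-D3(BJ)/def2-SVP and at ωB97M-V/def2-TZVP as they stand, 3.1 kcal/mol once the median is added (13.7 kcal/mol): the latter is outside the allowance. This step belongs to the 377 steps counted.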